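How far along its path does the saddle point of this step lie, and does the step go with the others of its class?

Let us start at the reactant end of the path, before any bond has started to change. The whole reaction as drawn, with labels on the reacting atoms, is `C[SiH:5](C)[C@H:7]1[CH:3]=[CH:1][CH:2]=[C:6]1c1ccc(Cl)cc1>>C[SiH:5](C)[C@@H:3]1[CH:7]=[C:6](c2ccc(Cl)cc2)[CH:2]=[CH:1]1`.

The step drawn here, read from left to right, is a [1,5]-sigmatropic shift of a silyl group around a cyclopentadiene ring.

Take the left-hand structure slowly, atom by atom. The reactant, `C[SiH:5](C)[C@H:7]1[CH:3]=[CH:1][CH:2]=[C:6]1c1ccc(Cl)cc1`, holds a five-membered carbon ring, and walking round it we meet C7, C3, C1, C2 and C6, then C7 again. Four of these five carbons belong to the two ring double bonds, C3-C1 and C2-C6, and the single bond C1-C2 joins those two. C7 is the one saturated ring atom. It bears a hydrogen and the silicon atom Si5. Si5 in turn carries one hydrogen and two methyl groups, which makes it a dimethylsilyl group.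

Now look at the two ring neighbours of C7. C6 bears a para-chlorophenyl group, while C3 bears one hydrogen. C1 and C2 also bear one hydrogen each.

Next, compare the right-hand structure, the product `C[SiH:5](C)[C@@H:3]1[CH:7]=[C:6](c2ccc(Cl)cc2)[CH:2]=[CH:1]1`. The silicon group has moved from C7 to its neighbour C3. Si5-C7 breaks and Si5-C3 forms, which gives one bond broken and one bond made, both at the same silicon atom. Four ring bonds answer to that move. C3-C1 drops to a single bond. C2-C6 drops to a single bond. C1-C2 rises to a double bond. C7-C6 rises to a double bond.

The product is again a five-membered carbon ring with two double bonds. C3 is now the saturated ring atom, bearing a hydrogen and Si5 with its hydrogen and two methyl groups. C7 now bears just its hydrogen. The para-chlorophenyl group stays on C6 throughout. In the reactant, C6 is bonded directly to the carbon that bears silicon; in the product, C7 stands between C6 and that carbon.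

A bond's progress is the share made of its change in Wiberg bond order from end to end of the path; the energies, electronic, in the gas phase, at B3LYP-D3(BJ)/def2-SVP, count from the minimum at the reactant end of the path. This step's barrier is 15.1 kcal/mol and its reaction energy +1.9 kcal/mol. At the saddle point Si5-C3 measures 2.18 Å (bond order 0.40) and Si5-C7 measures 2.19 Å (bond order 0.39). On the mean the two forming and breaking bonds have come 51% of their way at the saddle point; the 152 steps of its class computed alike show a median of 51%, eight of ten between 49% and 54%: this step lies inside that span. Up to a reaction energy of +1.4 kcal/mol, their median, these steps make up the half with the lower reaction energies, with saddle points at a median of 50%; the other half at 52%: in this class the bonds have come less far at the saddle points of the steps with the lower reaction energies; this step is of the half with the higher reaction energies. Taken class by class, 87 classes computed alike: the classes' saddle points lie at a median of 27% in the third with the most downhill median reaction energies (-107.9 kcal/mol to -31.5 kcal/mol), 39% in the middle third, 51% in the third at the uphill end (-9.5 kcal/mol to +39.7 kcal/mol); this step's class, at +1.4 kcal/mol, belongs to the last third; for related steps textbooks know this direction, the more downhill the earlier the saddle point, as the Hammond postulate. On a next step of this step's class allow for 3 points to either side of the class's median: eight of ten or more of its steps lie within that; less far the lower that next step's reaction energy.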